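`O=[S@:4](C1CC1)[O:8][CH2:7][CH:2]=[CH2:9]`

The bonds at issue are C9-S4 and C7-O8: `O=[S@:4](C1CC1)[O:8][CH2:7][CH:2]=[CH2:9]>>O=[S@@:4](C1CC1)([CH2:9][CH:2]=[CH2:7])=[O:8]`. As drawn, from left to right, this step is a [2,3] rearrangement of an allyl sulfinate to an allyl sulfone. In the reactant, S4 bears a cyclopropyl group, a terminal oxygen and O8, and O8 carries the allyl chain: the methylene carbon C7 on O8, then the methine carbon C2, then the terminal methylene carbon C9. C9-S4 forms, joining that terminal carbon to the sulfur, and C7-O8 breaks, leaving O8 bonded to S4 alone. O8-S4 rises to a double bond, C2-C7 rises to a double bond, and C9-C2 drops to a single bond. In the product, S4 bears two oxygens, the cyclopropyl group and C9, and the allyl chain ends in C7 as its terminal methylene carbon. At the saddle point the reacting atoms S4, O8, C7, C2 and C9 form a ring of five atoms. The zero of every barrier is the reactant at its lowest located minimum; the geometries are those optimised in the gas phase, and a solvent model enters by single-point energies on them; all barriers rest on electronic energies from B3LYP-D3(BJ)/def2-SVP. For this step the calculation gives a barrier of 32.5 kcal/mol in a conductor-like polarizable continuum model of acetonitrile and of 33.0 kcal/mol in the SMD (solvation model based on density) continuum model of acetonitrile; the shift with the change of model is +0.5 kcal/mol. Across the 96 steps counted in this class, the median shift of the barrier is +0.5 kcal/mol; eight of ten lie between +0.3 kcal/mol and +0.9 kcal/mol; this step belongs to those counted and lies within that span. Turning to a further step of this class, the barrier in the conductor-like model of acetonitrile plus 0.5 kcal/mol serves as the estimate of the one in the SMD model of acetonitrile; that estimate has a margin of 0.4 kcal/mol (so far does the span reach from its median); the margin takes up the spread of the shift: how near a continuum model comes to a real solvent is another matter; with 0.4 kcal/mol of margin on 0.5 kcal/mol, eight cases of ten share the sign of the shift, while its size runs from +0.3 kcal/mol to +0.9 kcal/mol. For the step at hand, 32.5 kcal/mol plus 0.5 kcal/mol gives 33.0 kcal/mol, the very value computed in the SMD model of acetonitrile, to the tenth; the barrier in the conductor-like model of acetonitrile, left as it is, lies 0.5 kcal/mol from the value computed in the SMD model of acetonitrile.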